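`C[N:3]([CH:2]=O)[CH2:4]C`

Take C2-H4, C4-H4 and N3-C2 in the reaction `C[N:3]([CH:2]=O)[CH2:4]C>>C/[N:3]=[CH:4]\C.O=[CH2:2]`: which of these has to be made, and which have to be broken? Steps of two public data sets, computed anew, with the same pattern of forming, breaking and order-changing bonds between the same elements make up its class.

Look at the one molecule on the left, `C[CH2:4][N:3](C)[CH:2]=O`. It is a formamide whose nitrogen, N3, carries three groups: a methyl group, the formyl carbon C2, and the methylene carbon C4 of an ethyl group. What does C2 bear? The oxygen, by a double bond, a hydrogen of its own, and N3. What does C4 bear? N3, the terminal methyl group, one further hydrogen, and H4, the hydrogen this step is about. You will find no formal charge in the drawing and no ring in the molecule.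

So which bonds change? C2-H4 is the new bond: H4 has to end up on the formyl carbon. C4-H4 breaks. N3-C2 breaks as well, and so one molecule becomes two. C4-N3 rises to a double bond. Where does H4 have to cross? From one substituent of N3 to another: C2 and C4 are both bonded to N3, and neither is bonded to the other. At the saddle point C2, N3, C4 and H4 form a ring of four atoms.

What comes out? `C/[CH:4]=[N:3]\C` is an imine: N3 now bears its methyl group and a double bond to C4, and C4 bears its methyl group and one hydrogen. `[CH2:2]=O` is formaldehyde: C2 keeps its oxygen and now bears two hydrogens, its own and the former H4.

Both barriers are electronic energies in the gas phase, counted from the minimum at the reactant end of the path, on geometries from B3LYP-D3(BJ)/def2-SVP. At M06-2X/def2-TZVP this step's barrier is 87.8 kcal/mol, at ωB97M-V/def2-TZVP 87.7 kcal/mol: a move by -0.1 kcal/mol. Its class, 86 steps computed alike, has a median of -1.1 kcal/mol for that change, with eight of ten from -2.0 kcal/mol to -0.3 kcal/mol: this step lies over the upper end of that span. Add the class's median to a barrier at M06-2X/def2-TZVP: in eight of ten or more of these steps the sum lay within 0.9 kcal/mol of the barrier at ωB97M-V/def2-TZVP; on a next step of the class allow for as much. For this step the sum did not come within the allowance: 86.7 kcal/mol, 1.0 kcal/mol from its barrier at ωB97M-V/def2-TZVP; taken as it is, the barrier at M06-2X/def2-TZVP misses that at ωB97M-V/def2-TZVP by 0.1 kcal/mol; this step is itself among the 86 steps counted.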